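From `C[N-:4][N+:8]#[C:7]C(F)(F)F.COC[C:1]#[C:6]C>>COC[c:1]1[c:7](C(F)(F)F)[n:8][n:4](C)[c:6]1C`, the bonds to be made are C7-C1 and N4-C6, and no bond has to be broken. As drawn, from left to right, this step is a 1,3-dipolar cycloaddition of a nitrile imine to an alkyne. The nitrile imine is a three-atom chain: N4 bears a methyl group and the formal negative charge, N8 bears the formal positive charge, and C7, triple-bonded to N8, bears a trifluoromethyl group. The alkyne is unsymmetrical: a methoxymethyl group stands on C1 and a methyl group on C6, the two ends of the triple bond C1-C6. The drawn pairing joins C7, with its trifluoromethyl group, to C1, with its methoxymethyl group, and joins N4, with its methyl group, to C6, with its methyl group. New in the product is a five-membered pyrazole ring, in which N4 and N8 are the two adjacent nitrogens and N8 is the one ring atom that bears no substituent. The formal charges of N4 and N8 are gone, and the triple bonds C7-N8 and C1-C6 of the reactants are now ring bonds. Electronic energies in the gas phase, barriers from the complex of the two partners; both levels on geometries from B3LYP-D3(BJ)/def2-SVP. This step's barrier is 13.6 kcal/mol at M06-2X/def2-TZVP and 12.4 kcal/mol at ωB97M-V/def2-TZVP: it moves by -1.2 kcal/mol. The moves of 121 steps computed alike in its class have the median -1.3 kcal/mol; between -1.9 kcal/mol and -0.9 kcal/mol fall eight of ten moves: this step lies inside that span. The ωB97M-V/def2-TZVP barrier of a next step computed alike is estimated from its M06-2X/def2-TZVP barrier by adding the class's median, and 0.6 kcal/mol is the allowance: in the class itself that held for eight of ten or more of the steps. This step's own barriers, 13.6 kcal/mol at M06-2X/def2-TZVP and 12.4 kcal/mol at ωB97M-V/def2-TZVP, differ by 1.2 kcal/mol; after the median is added the sum, 12.3 kcal/mol, stands 0.1 kcal/mol away, within the allowance. This step is one of the 121 steps counted.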